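In `CO[C@H:6]1[CH2:1][C:9](c2ccccc2)=[N:5]1>>CO/[CH:6]=[N:5]\[C:9](c1ccccc1)=[CH2:1]`, C6 of the four-membered ring carries a methoxy group and one hydrogen, C9 carries a phenyl group and is doubly bonded to N5, and C1 is the ring methylene that joins C6 to C9. The ring therefore holds C1, C9, N5 and C6, and both substituents stand on atoms of the bonds that change. C1-C6 breaks, which opens the ring. C9-N5 drops to a single bond, while C1-C9 and N5-C6 each rise to a double bond. In the open chain, N5 stands between C6 and C9, C6 keeps its methoxy group, C9 keeps its phenyl group, and C1 is a methylene end. The step drawn here, read from left to right, is a four-electron ring opening of a 1-azetine.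

The saddle point and the minima on both sides were optimised at B3LYP-D3(BJ)/def2-SVP, and every other level below is a single point on those geometries. How high is the barrier to this opening, what is the reaction energy, and how far do these numbers differ from level to level? What follows is electronic energy at B3LYP-D3(BJ)/def2-SVP in the gas phase wherever nothing else is named, with each barrier counted from the reactant at its lowest located minimum. For the geometry's own level, the calculation gives a barrier of 34.5 kcal/mol in electronic energy above the reactant at its lowest located minimum at B3LYP-D3(BJ)/def2-SVP in the gas phase. The step as drawn carries a reaction energy of -7.9 kcal/mol in electronic energy between the separate, relaxed molecules of the two sides at B3LYP-D3(BJ)/def2-SVP in the gas phase.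

The next level changes the basis set alone. On those geometries the calculation arrives at a barrier of 34.0 kcal/mol in electronic energy above the reactant at its lowest located minimum at B3LYP-D3(BJ)/def2-TZVP//B3LYP-D3(BJ)/def2-SVP in the gas phase. The two sides are then separated by a reaction energy of -8.5 kcal/mol in electronic energy between the separate, relaxed molecules of the two sides at B3LYP-D3(BJ)/def2-TZVP//B3LYP-D3(BJ)/def2-SVP in the gas phase. In electronic energy in the gas phase, the change from B3LYP-D3(BJ)/def2-SVP to B3LYP-D3(BJ)/def2-TZVP//B3LYP-D3(BJ)/def2-SVP moves the barrier, counted from the reactant at its lowest located minimum, by 0.5 kcal/mol, which counts as about the same.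

With that basis set kept, another functional comes in. The saddle point now stands at a barrier of 38.4 kcal/mol in electronic energy above the reactant at its lowest located minimum at M06-2X/def2-TZVP//B3LYP-D3(BJ)/def2-SVP in the gas phase. For the two sides, the calculation has a reaction energy of -4.5 kcal/mol in electronic energy between the separate, relaxed molecules of the two sides at M06-2X/def2-TZVP//B3LYP-D3(BJ)/def2-SVP in the gas phase. In electronic energy in the gas phase, the change from B3LYP-D3(BJ)/def2-SVP to M06-2X/def2-TZVP//B3LYP-D3(BJ)/def2-SVP raises the barrier, counted from the reactant at its lowest located minimum, by 3.9 kcal/mol.

The third functional comes with two basis sets, and the first of them is the basis set of the optimisation. On the same geometries the result is a barrier of 39.8 kcal/mol in electronic energy above the reactant at its lowest located minimum at ωB97X-D/def2-SVP//B3LYP-D3(BJ)/def2-SVP in the gas phase. The step as drawn has a reaction energy of -2.9 kcal/mol in electronic energy between the separate, relaxed molecules of the two sides at ωB97X-D/def2-SVP//B3LYP-D3(BJ)/def2-SVP in the gas phase. In electronic energy in the gas phase, the change from B3LYP-D3(BJ)/def2-SVP to ωB97X-D/def2-SVP//B3LYP-D3(BJ)/def2-SVP raises the barrier, counted from the reactant at its lowest located minimum, by 5.3 kcal/mol.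

The last level pairs that functional with the other basis set. On those geometries it comes to a barrier of 39.7 kcal/mol in electronic energy above the reactant at its lowest located minimum at ωB97X-D/6-311+G(d,p)//B3LYP-D3(BJ)/def2-SVP in the gas phase. The two sides come out with a reaction energy of -2.3 kcal/mol in electronic energy between the separate, relaxed molecules of the two sides at ωB97X-D/6-311+G(d,p)//B3LYP-D3(BJ)/def2-SVP in the gas phase. In electronic energy in the gas phase, the change from B3LYP-D3(BJ)/def2-SVP to ωB97X-D/6-311+G(d,p)//B3LYP-D3(BJ)/def2-SVP raises the barrier, counted from the reactant at its lowest located minimum, by 5.2 kcal/mol.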